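Which bonds have to be made, and which broken, in `Cl[C:9]#[N+:1][O-:7].CC(C)OC(=O)[CH:8]=[CH2:4]>>CC(C)OC(=O)[C@H:8]1[C:9](Cl)=[N:1][O:7][CH2:4]1`? The step drawn here, read from left to right, is a 1,3-dipolar cycloaddition of a nitrile oxide to an alkene. Two bonds form: C9-C8 and O7-C4. None breaks outright in the drawn structures: C9-N1 drops to a double bond, and C8-C4 drops to a single bond.

Where do these atoms sit to begin with? Take the nitrile oxide. Its chain runs from the chlorine to C9, on to N1 and then to O7. C9 carries the chlorine and a triple bond to N1. N1 has a formal positive charge, and O7, bonded to N1 alone, has a formal negative charge.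

What about the alkene? It is the isopropyl ester of acrylic acid, and its double bond joins C8 and C4. C8 carries one hydrogen and the ester group, whose carbonyl carbon is bonded directly to C8. C4 is a methylene end with two hydrogens. The isopropyl group is bonded to the single-bonded oxygen of the ester and to no reacting atom.

Which end meets which? C9, the carbon with the chlorine, meets C8, the carbon with the ester group, and O7 meets the methylene end, C4. At the saddle point the reacting atoms form a ring of five atoms, and the ester's carbonyl group is s-cis to the reacting C8-C4 double bond.

What is new in the product? A five-membered ring of C8, C9, N1, O7 and C4, with no formal charge on N1 or O7. C9 now bears its chlorine and a double bond to N1, and C8, with its hydrogen and ester group, is a stereocentre as drawn.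

Both barriers are electronic energies in the gas phase, counted from the separated molecules, on geometries from B3LYP-D3(BJ)/def2-SVP. The barrier of this step: 2.1 kcal/mol at B3LYP-D3(BJ)/def2-SVP; 5.0 kcal/mol at B3LYP-D3(BJ)/def2-TZVP; the move, +2.9 kcal/mol. For that change the class's median is +2.9 kcal/mol over 1,455 steps computed alike; eight of ten lie between +2.1 kcal/mol and +4.0 kcal/mol; this step lies inside that span. Add the class's median to a barrier at B3LYP-D3(BJ)/def2-SVP: in eight of ten or more of these steps the sum lay within 1.1 kcal/mol of the barrier at B3LYP-D3(BJ)/def2-TZVP; on a next step of the class allow for as much. For this step too the sum came within the allowance: 5.0 kcal/mol, 0.0 kcal/mol from its barrier at B3LYP-D3(BJ)/def2-TZVP; taken as it is, the barrier at B3LYP-D3(BJ)/def2-SVP misses that at B3LYP-D3(BJ)/def2-TZVP by 2.9 kcal/mol; this step is itself among the 1,455 steps counted.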